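Student: Which bonds have to be made and broken in `C/[N:2]=[N+:5](\C)[N-:3]C(=O)C(F)(F)F.COC(=O)O[CH:8]=[CH2:7]>>COC(=O)O[C@@H:8]1[N:3](C(=O)C(F)(F)F)[N:5](C)[N:2](C)[CH2:7]1`?

Tutor: N2-C7 and N3-C8 have to be made, and no bond on the drawing breaks. The step drawn here, read from left to right, is a 1,3-dipolar cycloaddition of an azimine to an alkene. Let us take the two molecules in turn. The molecule on the left is a chain of three nitrogens, N2, N5 and N3, with N5 in the middle. N2 carries a methyl group and is double-bonded to N5. N5 carries a methyl group of its own and the formal positive charge. N3 carries the formal negative charge and a trifluoroacetyl group, attached through its carbonyl carbon. The partner is methyl vinyl carbonate. C7 is the methylene end of its alkene, with two hydrogens, and C8 is the other end, with one hydrogen and the oxygen of the methoxycarbonyloxy group. In the product, C7-C8 drops to a single bond, and N2-N5 drops to a single bond as well. The product is drawn with no formal charge on any nitrogen. N2, N5, N3, C8 and C7 make up its five-membered ring. C8, bonded to N3, C7, the oxygen and a hydrogen, is a stereocentre, drawn with one configuration.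

The level is B3LYP-D3(BJ)/def2-SVP throughout, and the kind of energy is electronic; every barrier is taken from the separated molecules; the structures are the gas-phase ones throughout, and a solvent model is laid on them in single-point calculations. This step has a barrier of 7.8 kcal/mol in a conductor-like polarizable continuum model of acetonitrile and one of 6.1 kcal/mol in the SMD (solvation model based on density) continuum model of acetonitrile, a shift of -1.7 kcal/mol with the change of model. In the class as counted, 224 steps, the shift of the barrier has -0.7 kcal/mol as its median and -1.2 kcal/mol to -0.3 kcal/mol as the span of eight in ten; this step, itself counted, lies below that span. Where a further step of this class comes in, the barrier in the SMD model of acetonitrile is estimated as the one in the conductor-like model of acetonitrile less 0.7 kcal/mol, plus or minus 0.5 kcal/mol, the span's greatest distance from the median; the margin is as wide as the shift scatters in the class and says nothing of a model's accuracy; the margin of this class is larger than half of its median shift (0.5 kcal/mol against 0.7 kcal/mol): in eight of ten counted steps the barrier shifts the same way, by -1.2 kcal/mol at one end and -0.3 kcal/mol at the other. Carried out on this step, the rule gives 7.8 kcal/mol less 0.7 kcal/mol, that is 7.1 kcal/mol, and the calculation in the SMD model of acetonitrile has 6.1 kcal/mol; the gap, 1.0 kcal/mol, lies outside the margin; with nothing taken off the gap would be 1.7 kcal/mol. On the same geometries the more reliable ωB97M-V/def2-TZVP puts this step's gas-phase barrier 7.9 kcal/mol higher than B3LYP-D3(BJ)/def2-SVP does.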